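As drawn, `c1cc(C2OCCO2)c[c:9]([N+:4]#[C-:3])c1>>c1cc(C2OCCO2)c[c:9]([C:3]#[N:4])c1` has its reacting atoms on a benzene ring: C9 is a ring carbon, N4 stands on C9 in the reactant, and C3 stands on N4 as the terminal atom of the chain. The two ring neighbours of C9 each bear a hydrogen, so only ring carbon and hydrogen lie directly beside the reacting atoms. The step drawn here, read from left to right, is a rearrangement of an isocyanide to a nitrile.

The reactant is `[C-:3]#[N+:4][c:9]1cccc(C2OCCO2)c1`, and the product is `[N:4]#[C:3][c:9]1cccc(C2OCCO2)c1`. The benzene ring of each molecule has six carbons, four of them bearing hydrogen and two bearing substituents. One substituent is the group that reacts. The other is a dioxolane ring, a five-membered ring of three carbons and two oxygens, attached through the carbon that lies between the two oxygens. That carbon also bears one hydrogen, and the remaining two ring carbons are methylene groups. The dioxolane ring stands meta to C9: one hydrogen-bearing ring carbon separates C9 from the ring carbon that carries the dioxolane ring. The same substituent stands in the same position on both sides of the arrow.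

In the reactant, C9 is bonded to nitrogen. N4 carries a formal positive charge and C3 a formal negative charge, and these two atoms are joined by a triple bond. In the product, C9 is bonded to carbon, the terminal atom is N4, and the formal charges are gone. The triple bond between C3 and N4 is drawn on both sides. Two bonds change in this step: C9-C3 forms and C9-N4 breaks. C9 stays in the benzene ring throughout, and the bonds of the dioxolane ring are the same in both structures. The two molecules hold the same atoms, and they differ in which end of the carbon-nitrogen unit is attached to C9: N4 in the reactant, C3 in the product.

A bond's progress is the share made of its change in Wiberg bond order from end to end of the path; the energies, electronic, in the gas phase, at B3LYP-D3(BJ)/def2-SVP, count from the minimum at the reactant end of the path. The barrier comes to 42.1 kcal/mol, the reaction energy to -19.2 kcal/mol. The saddle point in numbers: C9-C3 1.64 Å (bond order 0.68) and C9-N4 1.79 Å (bond order 0.44). The 195 steps of its class, computed alike, have a median of 61% for how far the two forming and breaking bonds have come at the saddle point, and eight of ten lie between 53% and 62%; here it is 61% on the mean: this step lies at that median. Taken class by class, 87 classes computed alike: the classes' saddle points lie at a median of 27% in the third with the most downhill median reaction energies (-107.9 kcal/mol to -31.5 kcal/mol), 39% in the middle third, 51% in the third at the uphill end (-9.5 kcal/mol to +39.7 kcal/mol); this step's class, at -19.3 kcal/mol, belongs to the middle third; for related steps textbooks know this direction, the more downhill the earlier the saddle point, as the Hammond postulate. Within 8 points of the median of this step's class: there lie eight of ten or more of its steps, and so much a next step of the class has to allow for.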